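Start with what sits on and next to the reacting atoms in `[CH3:5][OH:3].CC(C)(c1ccccc1F)[CH:4]=[O:2]>>[CH2:5]=[O:3].CC(C)(c1ccccc1F)[CH2:4][OH:2]`. On the left stand two molecules. One is methanol, `[CH3:5][OH:3]`: C5 carries three hydrogens, H5 among them, and is joined to O3, which carries H3. C5 has no carbon substituent at all. The other is the aldehyde `CC(C)([CH:4]=[O:2])c1ccccc1F`: C4 is double-bonded to O2, carries one hydrogen of its own, and is joined to a single carbon. That neighbouring carbon is quaternary: besides C4 it bears two methyl groups and a phenyl ring. The ring has a fluorine on the ring carbon right next to the one joined to the quaternary carbon, which puts the fluorine four bonds away from C4. O2 is the terminal atom of the carbonyl group and has no hydrogen as drawn. On the right stand formaldehyde, `C=O`, and the primary alcohol `CC(C)(CO)c1ccccc1F`.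

As drawn, from left to right, this step is an uncatalysed transfer of two hydrogens from an alcohol to a carbonyl group.

Now go through the two sides atom by atom. H5 starts on C5 and ends on C4. H3 starts on O3 and ends on O2. So the hydrogen taken from carbon goes to carbon, and the hydrogen taken from oxygen goes to oxygen. Two bonds form, H5-C4 and H3-O2. Two bonds break, H5-C5 and O3-H3. The remaining two changes are changes of order: C5-O3 rises to a double bond, and C4-O2 drops to a single bond.

The drawing shows no new bond between the heavy atoms of the two molecules: C5 and C4 stay unconnected on both sides, and so do O3 and O2. All of the change runs among six named atoms: C5, O3, H5, H3, C4 and O2. The bonds of the ring, of the two methyl groups and of the fluorine stay as drawn. C5 ends as a methylene end with its two remaining hydrogens, double-bonded to O3. C4 ends with two hydrogens, the former H5 being one of them, and keeps its quaternary neighbour. O2 ends as the hydroxyl oxygen of the alcohol, carrying the former H3.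

Counted from the complex of the two partners, the energies are electronic, at B3LYP-D3(BJ)/def2-SVP in the gas phase; how far a bond has come is measured by the share made of its change in Wiberg bond order from end to end of the path. 32.9 kcal/mol up to the saddle point, +3.7 kcal/mol from end to end of the path. At the saddle point H5-C4 measures 1.34 Å (bond order 0.47), H3-O2 measures 1.20 Å (bond order 0.43), H5-C5 measures 1.35 Å (bond order 0.46) and O3-H3 measures 1.19 Å (bond order 0.44). On the mean the four forming and breaking bonds have come 50% of their way at the saddle point; the 40 steps of its class computed alike show a median of 51%, eight of ten between 47% and 54%: this step lies inside that span. Halved at the median of their reaction energies, +5.8 kcal/mol, these steps show a median of 50% at the saddle points of the less uphill half and of 53% in the other half: in this class the bonds have come less far at the saddle points of the less uphill steps; this step is of the less uphill half. Three classes computed alike, in the order of their median reaction energies, each with that median and with the median of how far the bonds have come at its saddle points: 205 steps of the kind a Curtius rearrangement: -47.6 kcal/mol, 34%; 118 steps of the kind a six-electron ring closure of a dienylketene to a cyclohexa-2,4-dienone: -28.6 kcal/mol, 27%; this step's own class, 40 steps: +5.8 kcal/mol, 51%. A next step of this step's class has 4 points to allow for around the class's median: eight of ten or more of its steps keep within that; less far the less uphill that next step is. At the more reliable ωB97M-V/def2-TZVP the median reaction energy for the Curtius rearrangement would be about -56 kcal/mol in place of -47.6 kcal/mol.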